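In `O=[S@@:6]1[CH2:9][C:2](c2cccc(C(F)(F)F)c2)=[CH:1][CH2:7][O:8]1>>O=[S:6]=[O:8].FC(F)(F)c1cccc([C:2](=[CH2:9])[CH:1]=[CH2:7])c1`, two bonds have to break, C9-S6 and C7-O8, and no bond forms between atoms that were apart. What has to be made lies inside links already present: C9-C2, C1-C7 and O8-S6 each rise to a double bond, and C2-C1 drops to a single bond. The reactant `O=[S@@:6]1[CH2:9][C:2](c2cccc(C(F)(F)F)c2)=[CH:1][CH2:7][O:8]1` is a ring of six atoms as drawn, running S6, O8, C7, C1, C2, C9 and closing back to S6. S6 carries a second oxygen by a double bond, and that link stays as drawn. S6 is also a stereocentre in the reactant, and sulfur dioxide has none. C9 and C7 are methylene carbons, C1 bears one hydrogen, and C2 bears the aryl ring, whose trifluoromethyl group stands meta to the point of attachment.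

The two breaking bonds end at S6 and O8, which are bonded to each other. These two atoms leave as one unit with the second oxygen, as sulfur dioxide, `O=[S:6]=[O:8]`. The carbons C9, C2, C1 and C7 stay linked as a chain and make up the diene `[CH2:7]=[CH:1][C:2](=[CH2:9])c1cccc(C(F)(F)F)c1`, with C9 and C7 as its methylene ends and the aryl ring still on C2. Counted with curved arrows around the ring, three electron pairs shift: the pair of C9-S6 moves into C9-C2, the second pair of the C2-C1 double bond moves into C1-C7, and the pair of C7-O8 moves into O8-S6. Read backwards, the drawing is sulfur dioxide adding across the two ends of a diene, sulfur to C9 and oxygen to C7, so the step as written is the reverse of a hetero-Diels-Alder addition. At the saddle point the reacting atoms form a ring of six atoms, and the shape is exo. How high is the barrier to this fragmentation?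

No structure was relaxed in a solvent: each number there rests on single points at the gas-phase geometries and is set against the gas phase; energies are electronic, at B3LYP-D3(BJ)/def2-SVP, the barrier counted from the minimum at the reactant end of the path; 0.5 kcal/mol or less counts as about the same. For this ring cleavage the calculation gives a barrier of 18.7 kcal/mol in the gas phase. The conductor-like model raises the barrier by 0.3 kcal/mol in acetonitrile and raises it by 0.2 kcal/mol in toluene: both count as about the same as in the gas phase. SMD raises the barrier by 0.5 kcal/mol in acetonitrile and raises it by 0.4 kcal/mol in toluene: both count as about the same as in the gas phase. For each solvent the two continuum models, the conductor-like one and SMD, give barriers within 0.5 kcal/mol of each other. Charges are IAO charges. The labelled atoms are S6, O8, C7, C1, C2 and C9, the atoms of the ring as drawn, where C9-S6 and C7-O8 break, C9-C2, C1-C7 and O8-S6 rise to double bonds, and C2-C1 drops to a single bond. Signs aside, the labelled atoms bear 0.18 e more charge at the transition state than at the reactant end of the path. Of every 100 steps computed alike whose labelled atoms bear over 0.10 e more charge, signs aside, at the transition state, acetonitrile in the conductor-like model lowers the barrier in 62, leaves it about the same in 21 and raises it in 17: this step is one of the 21 with about the same barrier; in SMD acetonitrile leaves this step's barrier about the same.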